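I start at the reactant end of the path, before any bond has started to change, with two partners that are still unjoined. As drawn, the step runs `[CH:4]#[N+:2][NH-:9].CCOC(=O)/[CH:3]=[CH:8]/C>>CCOC(=O)[C@@H:3]1[NH:9][N:2]=[CH:4][C@H:8]1C`. As drawn, from left to right, this step is a 1,3-dipolar cycloaddition of a nitrile imine to an alkene.

Take the small partner first, the way I would read any scheme. It is three heavy atoms in a row: C4, N2 and N9. C4 carries one hydrogen and is triple-bonded to N2. N2 carries no hydrogen and has a formal plus charge. N9 sits on N2 through a single bond, carries one hydrogen and has a formal minus charge. Hydrogen is the one substituent at either end of this partner.

The other partner is an alkene with its double bond between C3 and C8, drawn trans. C3 carries one hydrogen and an ethyl ester group, attached through the carbonyl carbon. C8 carries one hydrogen and a methyl group. The two alkene carbons therefore differ as drawn: ester on one, methyl on the other.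

Now walk around the product by its labels. C3 is bonded to N9, N9 to N2, N2 to C4, C4 to C8, and C8 back to C3, so a ring of five atoms closes. Neither nitrogen carries a formal charge any more. N9 keeps its hydrogen, and C4 keeps its hydrogen and is double-bonded to N2. The ester group stays on C3, which is now the ring carbon bonded to N9. The methyl group stays on C8, which is now the ring carbon bonded to C4. C3 and C8 are both drawn as stereocentres, each with one hydrogen.

So the bookkeeping is short. Two bonds form: C4-C8 and N9-C3. Nothing is drawn as breaking. C4-N2 drops to a double bond, and C8-C3 drops to a single bond. At the saddle point the reacting atoms form a ring of five atoms, and the ester carbonyl group there is s-cis to the reacting C8-C3 double bond.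

Energies are electronic, at B3LYP-D3(BJ)/def2-SVP in the gas phase, counted from the complex of the two partners; how far a bond has come means the share made of its change in Wiberg bond order between the path's two ends. 11.4 kcal/mol up to the saddle point, -49.9 kcal/mol from end to end of the path. At the saddle point C4-C8 measures 2.22 Å (bond order 0.30) and N9-C3 measures 2.51 Å (bond order 0.18). 24%: so far, on the mean, the two forming bonds have come at the saddle point; over 273 steps of the class, computed alike, the median is 23%, and the middle eight tenths run from 19% to 26%: this step lies inside that span. Of these steps the half with a reaction energy of -56.0 kcal/mol or under has its saddle points at a median of 22%, the other half at 25%: in this class the bonds have come less far at the saddle points of the more downhill steps; this step is of the less downhill half. Three classes computed alike, in the order of their median reaction energies, each with that median and with the median of how far the bonds have come at its saddle points: this step's own class, 273 steps: -56.0 kcal/mol, 23%; 162 steps of the kind a [3,3]-sigmatropic rearrangement of an allylic cyanate or thiocyanate to an isocyanate or isothiocyanate: -29.8 kcal/mol, 38%; 67 steps of the kind a [1,7]-sigmatropic hydrogen shift: -3.7 kcal/mol, 49%. Eight of ten or more of the steps of this step's class keep within 4 points of its median; allow for as much on a next step of the class; less far the more downhill that next step is.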